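I begin with what is drawn. The hydroxy member is `C=[C:7]1C[C:5](O)=[C:2](C)[N:8]1C`, the hydrogen member is `C=[C:7]1C[CH:5]=[C:2](C)[N:8]1C`. Both are five-membered rings. N8 carries a methyl group and is bonded to C2 and to C7. C2 carries a methyl group and is double-bonded to C5. C7 carries the exocyclic methylene group. One ring methylene sits between C7 and C5. The only difference is the group on C5: hydroxy in one, hydrogen in the other.

Now the products, `C=[C:7]1C[C:5]1(O)/[C:2](C)=[N:8]/C` and `C=[C:7]1C[CH:5]1/[C:2](C)=[N:8]/C`. C5-C7 forms, and a three-membered ring closes. N8-C7 breaks. N8-C2 rises to a double bond. C5-C2 drops to a single bond. The four reacting atoms make a ring of four at the saddle point. The varied group sits directly on an atom that gains a bond.

What would one expect from this alone? The forecaster reasoned that a hydroxy group on C5 would donate a lone pair into the double bond. It reasoned, mistakenly, that this should push electron density onto C5, the carbon that must reach for C7; such donation in fact pushes it onto the far carbon, C2. The forecaster thought that the donor would also help the nitrogen to leave. Against this it reasoned that the hydroxy group would give up some conjugation once C5 becomes tetrahedral, and that a substituted carbon should close a small ring less readily. The forecaster judged that the electronic push it had assumed would outweigh these penalties.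

I need energies now, and a convention for them: unless something else is named, an energy here is an electronic energy at B3LYP-D3/TZVP in the gas phase, and a barrier is counted from the reactant as the data set optimised it on its own. The energies are the RGD1 data set's own, at B3LYP-D3/TZVP; the set assigned each saddle point to its reaction with a trained classifier and reports no path followed from any of them at a DFT level; bond orders and charges are ours, at B3LYP-D3(BJ)/def2-SVP on the data set's geometries.

On the two barriers: the blind forecast that the hydroxy member would have the lower barrier holds: the barrier in electronic energy at B3LYP-D3/TZVP in the gas phase (above the reactant as the data set optimised it on its own) for the hydroxy member, 79.1 kcal/mol, is lower than that for the hydrogen member, 82.7 kcal/mol. The calculation gives the difference directly: the barrier in electronic energy at B3LYP-D3/TZVP in the gas phase (above the reactant as the data set optimised it on its own) of the hydroxy member lies 3.6 kcal/mol below that of the hydrogen member. On the size of that gap: the blind forecast of 3.0 kcal/mol for the gap by which the hydroxy member would lie below the other, both barriers taken in electronic energy at B3LYP-D3/TZVP in the gas phase (above the reactant as the data set optimised it on its own), came out 0.6 kcal/mol too small, which counts as a hit.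

Next I look at each saddle point. A word on the measure: the bond orders are of Wiberg's kind, in the IAO basis, at B3LYP-D3(BJ)/def2-SVP on the data set's geometries. The group stands on C5. The bond I ask about is the one that C5 makes. The calculation finds that C5-C7 has made 42% of its change in bond order at the transition state of the hydroxy member, and that C7-C5 has made 47% of its change in bond order at the transition state of the hydrogen member. Then I set it against the breaking bond within each member: at the transition state of the hydroxy member, N8-C7 is further along than C5-C7, and at the transition state of the hydrogen member, C7-C5 is less advanced than N8-C7. What do the two share? By the calculation, the two members are about the same in the mean share of their change in bond order that the two forming and breaking bonds have made and the share of its change in bond order that N8-C7 has made, all at the transition state. On the position of the saddle point, the transition state is central in both members. How evenly do the four bonds change? By the calculation, the synchronicity at the transition state of the hydroxy member, 0.74, is smaller than that at the transition state of the hydrogen member, 0.80. The remaining question is the reaction energy, and the calculation finds that the reaction energy in electronic energy at B3LYP-D3/TZVP in the gas phase (between the molecules of the two sides, each as the data set optimised it on its own) for the hydroxy member, 28.5 kcal/mol, is lower than that for the hydrogen member, 33.1 kcal/mol.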